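`[Pd+:4](<-[P:2](C)(C)C)(<-[OH:5][B-:1]1([c:6]2ccc(F)cc2)OCCO1)[c:3]1cc(NC(=O)C2CCCCCC2)c(n(c1C)Cc1ccc(cc1)F)=O`

Next to the palladium you find C3, a carbon of a pyridone ring, and O5, a hydroxyl oxygen that also holds boron B1. You asked what this step does, and here it is: `[Pd+:4](<-[P:2](C)(C)C)(<-[OH:5][B-:1]1([c:6]2ccc(F)cc2)OCCO1)[c:3]1cc(NC(=O)C2CCCCCC2)c(n(c1C)Cc1ccc(cc1)F)=O>>[Pd:4]([c:6]1ccc(F)cc1)([c:3]1c(n(c(c(NC(=O)C2CCCCCC2)c1)=O)Cc1ccc(F)cc1)C)(<-[OH:5][B:1]1OCCO1)<-[P:2](C)(C)C`. Pd4 carries trimethylphosphine through P2. Both P2 and O5 reach the metal by arrows, while Pd4-C3 is an ordinary bond. The pyridone carries a methyl group beside C3, a para-fluorobenzyl group on its nitrogen and a cycloheptane amide. Boron B1 holds O5, the two oxygens of a glycol ring and C6 of a para-fluorophenyl group, and the drawing gives boron a negative charge and palladium a positive one. The step is the transmetalation of an aryl boronate to palladium. Which group moves, then? C6 leaves B1 for Pd4. The pyridone, the phosphine and the glycol ring all keep their atoms in place. This is a single step of the cycle, from a complex taken as already formed. Now read the three points in turn, at the outset, at the top and at the finish. The source of geometries and energies is a neural network potential named OrbMol v2. How far from the metal does the aryl carbon begin? C6 already touches Pd4 at the start, though the drawing shows no bond between the two. At the outset Pd4-C6 is 2.32 Å, at the top 2.15 Å, at the finish 2.04 Å. What happens to the C6-B1 bond on the way up? C6-B1 passes from 1.64 Å at the outset to 2.02 Å at the top. At the outset the angle Pd4-C6-B1 is 85°, at the top 75°. What do the other atoms on the metal do meanwhile? Pd4-O5 is 2.12 Å at the outset and 2.16 Å at the top. Pd4-P2 stands at 2.28 Å at the top, against 2.22 Å at the outset and 2.35 Å at the finish. Which atom stands opposite which? Around Pd4, C6 faces P2 and O5 faces C3 at the top. At the top the angle C3-Pd4-O5 comes to 171°; it is 173° at the outset and 176° at the finish. And what does the step cost? Barriers count from the starting minimum, in gas-phase electronic energy. The climb to the top takes a barrier of 11.9 kcal/mol. The path was traced from one starting conformer. The end minus the start comes to 0.3 kcal/mol, and the two count as level. At the finish, palladium holds both ring carbons, C3 and C6, and O5 still links it to a neutral boron in the glycol ring. The potential approximates ωB97M-V/def2-TZVPD.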